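`CO[C:3](=O)[C@:4]1(C)[CH:6]=[CH:2][C:9](c2cccnc2)=[CH:5]1`

The reactant is a cyclopentadiene, a five-membered carbon ring that carries three substituents. One ring carbon, C4, is quaternary: it bears a methyl group and, through the carbonyl carbon C3, a methyl ester. Its neighbour C5 carries hydrogen and is double-bonded to C9, which bears a pyridine ring. The other neighbour of C4 is C6, double-bonded to C2. The step as drawn is `CO[C:3](=O)[C@:4]1(C)[CH:6]=[CH:2][C:9](c2cccnc2)=[CH:5]1>>CO[C:3](=O)[C@@H:5]1[C:4](C)=[CH:6][CH:2]=[C:9]1c1cccnc1`. The step drawn here, read from left to right, is a [1,5]-sigmatropic shift of an acyl group around a cyclopentadiene ring.

The ester carbon C3 moves from C4 to the adjacent ring carbon C5: the C3-C5 bond forms and the C3-C4 bond breaks. In the same step the ring double bonds move. C4-C6 rises to a double bond, and so does C9-C2, while C5-C9 drops to a single bond, as does C2-C6. C4 keeps its methyl group, and C5 ends up bearing both hydrogen and the ester.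

How high is the barrier to this shift? From which point is it counted? How does its value respond to a change of the energy method, and to a surrounding continuum? One saddle point can carry several correct barrier values, so the convention comes first. What follows is electronic energy at ωB97M-V/def2-TZVP on geometries from B3LYP-D3(BJ)/def2-SVP in the gas phase wherever nothing else is named, with each barrier counted from the reactant at its lowest located minimum. On that footing the shift of the ester group has a barrier in electronic energy above the reactant at its lowest located minimum at ωB97M-V/def2-TZVP//B3LYP-D3(BJ)/def2-SVP in the gas phase that comes to 29.6 kcal/mol.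

The path offers a starting point of its own at its reactant end. Counted that way, the step has a barrier in electronic energy above the minimum at the reactant end of the path at ωB97M-V/def2-TZVP//B3LYP-D3(BJ)/def2-SVP in the gas phase that comes to 29.6 kcal/mol.

Next comes the energy method, with the geometries left untouched. Keeping the structures of the saddle point and of the minima on both sides as B3LYP-D3(BJ)/def2-SVP gave them, the barrier in electronic energy above the reactant at its lowest located minimum in the gas phase is 26.6 kcal/mol at B3LYP-D3(BJ)/def2-SVP, 26.9 kcal/mol at B3LYP-D3(BJ)/6-31G(d), 27.4 kcal/mol at M06-2X/6-31G(d), 24.7 kcal/mol at PBE0-D3(BJ)/def2-SVP and 29.6 kcal/mol at ωB97M-V/def2-TZVP. Each of these values can then be placed beside the one from the level that produced the structures. Set against B3LYP-D3(BJ)/def2-SVP, B3LYP-D3(BJ)/6-31G(d)//B3LYP-D3(BJ)/def2-SVP moves the barrier, counted from the reactant at its lowest located minimum, by 0.3 kcal/mol, which counts as about the same, both in electronic energy in the gas phase. In the next comparison, set against B3LYP-D3(BJ)/def2-SVP, M06-2X/6-31G(d)//B3LYP-D3(BJ)/def2-SVP moves the barrier, counted from the reactant at its lowest located minimum, by 0.8 kcal/mol, which counts as about the same, both in electronic energy in the gas phase. In the third, set against B3LYP-D3(BJ)/def2-SVP, PBE0-D3(BJ)/def2-SVP//B3LYP-D3(BJ)/def2-SVP lowers the barrier, counted from the reactant at its lowest located minimum, by 1.9 kcal/mol, both in electronic energy in the gas phase.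

Continuum models of a surrounding medium come last, two models for each of two media. For the first medium, going from the gas phase to a conductor-like polarizable continuum model of acetonitrile at B3LYP-D3(BJ)/def2-SVP, in electronic energy, moves the barrier, counted from the reactant at its lowest located minimum, by 0.7 kcal/mol, which counts as about the same, and going from the gas phase to the SMD (solvation model based on density) continuum model of acetonitrile at B3LYP-D3(BJ)/def2-SVP, in electronic energy, moves the barrier, counted from the reactant at its lowest located minimum, by 0.8 kcal/mol, which counts as about the same. For the second, going from the gas phase to a conductor-like polarizable continuum model of toluene at B3LYP-D3(BJ)/def2-SVP, in electronic energy, moves the barrier, counted from the reactant at its lowest located minimum, by 0.3 kcal/mol, which counts as about the same, and going from the gas phase to the SMD (solvation model based on density) continuum model of toluene at B3LYP-D3(BJ)/def2-SVP, in electronic energy, moves the barrier, counted from the reactant at its lowest located minimum, by 0.4 kcal/mol, which counts as about the same.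

What remains is where the step leads: to the isomeric cyclopentadiene with the ester on C5 and the methyl group on a ring double bond. The step has a -5.9 kcal/mol reaction energy in electronic energy between the minima at the two ends of the path at B3LYP-D3(BJ)/def2-SVP in the gas phase. It also has a -3.6 kcal/mol reaction energy in electronic energy between the minima at the two ends of the path at ωB97M-V/def2-TZVP//B3LYP-D3(BJ)/def2-SVP in the gas phase.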